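What could the forecaster see? Only the structures, the list of bonds that change, the level and the medium; it had no number from any calculation. The drawing is this: `CC(=O)N(C)[C@H]1C[C@H:2]2[N:5]=[N:1][C@:3]1(C)[N:8]=[N:4]2>>CC(=O)N(C)[C@H]1C[CH:2]=[N:5][N:1]=[C:3]1C.[N:4]#[N:8]`.

As drawn, from left to right, this step is a retro-Diels-Alder loss of dinitrogen from the bicyclic adduct of an azine and an alkene.

What does the drawing settle? C2 and C3 are the two bridgeheads, and three bridges join them: the nitrogen pair N5 and N1 with a double bond between them, the nitrogen pair N8 and N4 with another, and a two-carbon bridge made of a methylene and the carbon that carries the amide group. C3 bears a methyl group and C2 a hydrogen. Two bonds must break, C3-N8 and N4-C2, and N8-N4 rises to a triple bond as dinitrogen leaves. In the part that stays, C3-N1 and C2-N5 each rise to a double bond, and N5-N1 drops to a single bond. The organic product is a six-membered ring. The drawing stops there. It names the bonds, and it gives neither their lengths at the saddle point nor the height of that point.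

For those, the forecaster had to reason. The forecaster reasoned that the leaving fragment would gain a triple bond and that the surviving ring would gain a conjugated unit, so the step should be strongly exergonic. The forecaster concluded that the fragmentation should be an easy one. The forecaster reasoned that so exergonic a step should pass an early transition state that still resembled the reactant. The forecaster thought that the methyl group on the quaternary C3 would weaken C3-N8 and let it stretch further than N4-C2. N4-C2 should stretch less, since C2 would offer less help to a loosening bond.

Now the calculation, one question at a time. What are the two bonds like before anything stretches? The starting structure has a C3-N8 distance of 1.48 Å at the reactant end of the path and an N4-C2 distance of 1.48 Å. Is there a genuine transition state to talk about? The optimised saddle point has a single imaginary frequency of 529i cm-1.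

How far has each bond stretched by then? For C3-N8 the structure has a C3-N8 distance of 1.82 Å at the transition state. The forecast of 2.15 Å for C3-N8 was 0.33 Å too long. The other breaking bond comes out with an N4-C2 distance of 1.81 Å. The forecast of 1.95 Å for N4-C2 was 0.14 Å too long, which counts as a hit.

A distance alone leaves a question open: how much bonding survives at that point? The charges are IAO charges and the bond orders are of Wiberg's kind, in the IAO basis, at B3LYP-D3(BJ)/def2-SVP. On this measure, the bond order of C3-N8 at the transition state, 0.55, and that of N4-C2, 0.56, are about the same. What of the bonds that change their order in the same step? The leaving pair shows an N8-N4 bond order of 2.35 at the transition state. The ring shows a C3-N1 bond order of 1.26, a C2-N5 bond order of 1.29 and an N5-N1 bond order of 1.53.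

Where on the road does that put the saddle point? The two breaking bonds have made 42% of their change in bond order on average. The blind forecast that the transition state would be early does not hold: the transition state is central.

How even is the breaking on a closer test? The calculation reports a synchronicity of 0.99 at the transition state, and at the transition state, C3-N8 and N4-C2 are about equally far along. The motion across the saddle point can be asked as well: of the stretching of the two breaking bonds in the imaginary mode, C3-N8 makes up 45%. Can one structure speak for the whole path? Along the path C3-N8 and N4-C2 change together, and along the path the bonds change in one stage.

The energies remain. The level is ωB97X-D/def2-TZVP//B3LYP-D3(BJ)/def2-SVP in the gas phase, the energies are given in free energy (low modes after Grimme, 1 atm) and a barrier is counted from the reactant at its lowest located minimum, unless something else is named. What separates the two sides of the step? The calculation has a reaction energy that comes to -51.9 kcal/mol between the separate, relaxed molecules of the two sides, in free energy (low modes after Grimme, 1 atm) at ωB97X-D/def2-TZVP//B3LYP-D3(BJ)/def2-SVP in the gas phase. And how high is the pass on the way there? The step has to cross a barrier that comes to 9.8 kcal/mol above the reactant at its lowest located minimum, in free energy (low modes after Grimme, 1 atm) at ωB97X-D/def2-TZVP//B3LYP-D3(BJ)/def2-SVP in the gas phase. The blind forecast of 24.0 kcal/mol for the barrier in free energy (low modes after Grimme, 1 atm) above the reactant at its lowest located minimum at ωB97X-D/def2-TZVP//B3LYP-D3(BJ)/def2-SVP in the gas phase was 14.2 kcal/mol too high.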